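Question: which bonds change in the step `c1cc[c:9]([O:4][C:3](C2CC2)=[S:5])cc1>>c1cc[c:9]([S:5][C:3](C2CC2)=[O:4])cc1`, and what barrier does the calculation give for it? In the reactant, the carbon C3 carries a cyclopropyl group, a double bond to S5 and a single bond to O4. O4 links C3 to the phenyl ring, joined to it at the ring carbon C9, and S5 is terminal, bonded to C3 alone. The step drawn here, read from left to right, is a 1,3 shift of an aryl group from oxygen to sulfur in O-aryl thiono compounds. The phenyl ring bears a hydrogen at every position besides C9. The atoms O4, C3 and S5 form a chain, and C9 passes from one end of that chain to the other. C9-O4 breaks and C3-S5 drops to a single bond. The product is new in C9-S5, which forms as the link of S5 to the phenyl ring, and in O4-C3, which rises to a double bond: S5 now bears C3 and C9, and O4 is terminal, bonded to C3 alone. On geometries from B3LYP-D3(BJ)/def2-SVP throughout: electronic energies in the gas phase, with barriers from the reactant at its lowest located minimum. 42.4 kcal/mol at B3LYP-D3(BJ)/def2-SVP, 44.1 kcal/mol at ωB97M-V/def2-TZVP: this step's barrier moves by +1.7 kcal/mol between the two. Computed alike, 253 steps of its class show a median move of +1.6 kcal/mol; eight of ten of those steps lie between +1.0 kcal/mol and +2.2 kcal/mol: this step lies inside that span. Take what B3LYP-D3(BJ)/def2-SVP gives for the barrier of a next step computed alike, add the class's median, and the result estimates the ωB97M-V/def2-TZVP barrier within an allowance of 0.6 kcal/mol: of the steps counted, eight of ten or more bear that out. With nothing added this step's barriers at B3LYP-D3(BJ)/def2-SVP and at ωB97M-V/def2-TZVP lie 1.7 kcal/mol apart; counting the median in, the sum is 44.0 kcal/mol, the distance 0.1 kcal/mol: within the allowance. This step is one of the 253 steps counted.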